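`O=C[C:5]1([N+:8](=[O:6])[O-:1])CCCCC[CH2:9]1`

Of H9-O1, H9-C9 and C5-N8, which bonds have to be made and which broken in `O=C[C:5]1([N+:8](=[O:6])[O-:1])CCCCC[CH2:9]1>>O=C[C:5]1=[CH:9]CCCCC1.[N:8](=[O:6])[OH:1]`?

As drawn, from left to right, this step is a five-centre loss of nitrous acid from a nitroalkane.

What stands on the left? The single molecule `O=CC1([N+](=O)[O-])CCCCCC1` is a seven-membered carbon ring, and one of its ring carbons carries both a nitro group and an aldehyde group.

Where in that molecule are the named atoms? C5 is the ring carbon with those two groups, and N8 is the nitrogen of the nitro group, drawn with a positive charge. O1 is the nitro oxygen drawn with a negative charge. C9 is the ring carbon next to C5, drawn with two hydrogens, and H9 is one of them.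

What stands on the right? There are two molecules. One is `O=CC1=CCCCCC1`, a seven-membered ring with one carbon-carbon double bond and an aldehyde group on one end of that double bond. The other is `O=NO`, which is uncharged in the drawing.

Which bonds differ between the two sides? H9-O1 is the one new bond, and O1 is now the oxygen that bears a hydrogen. H9-C9 breaks. C5-N8 breaks, and this parts the nitrogen and its two oxygens from the ring. C9-C5 rises to a double bond.

What lies next to that new double bond? The carbon of the aldehyde group is attached at C5, and C9 is left with one hydrogen.

Both reaction energies are taken between the separate, relaxed molecules of the two sides, the reactant side's energy being taken off the product side's; a single level serves throughout, B3LYP-D3(BJ)/def2-SVP in the gas phase, for geometries and harmonic frequencies too; in this class one molecule becomes two; free energies are for ideal gases at 298.15 K, each species at 1 atm; the entropy term of a correction is minus that temperature times the change of entropy, so a loss of entropy gives it a plus sign.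

In electronic energy the reaction energy is 16.2 kcal/mol, in free energy 0.0 kcal/mol: this step's correction comes to -16.2 kcal/mol.

One molecule ends as two, so vibration has turned into free motion: the entropy term alone comes to -13.3 kcal/mol; zero-point energy and thermal enthalpy make up the other -2.9 kcal/mol of the correction.

Across all classes, over 8,900 computed steps in which one molecule becomes two (none larger than 27 non-hydrogen atoms), the corrections have -15.2 kcal/mol as their median, and four in five of them lie from -17.1 kcal/mol to -13.4 kcal/mol; a step of an unknown class can go by the rule by the count of molecules: take 15.2 kcal/mol off its electronic reaction energy, with a margin of 1.9 kcal/mol. The margin is too narrow for some kinds of splitting, though, which take off about 18 kcal/mol.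

In this one class 94 steps are counted: median correction -16.6 kcal/mol, four fifths of them between -17.7 kcal/mol and -15.7 kcal/mol; this step lies inside that range.

The reaction energy in free energy of a further step of this class is estimated as its electronic reaction energy less 16.6 kcal/mol, the margin being 1.1 kcal/mol, that range's farthest reach from its median, which covers at least four in five of the counted steps; both margins are on the correction between the two kinds of energy, neither on the level's own error.

This step by the count of molecules: 1.0 kcal/mol, against 0.0 kcal/mol from the calculation, a gap of 1.0 kcal/mol, inside the count's margin of 1.9 kcal/mol.

With the class's median instead, 16.2 kcal/mol less 16.6 kcal/mol makes -0.4 kcal/mol, 0.4 kcal/mol away from the computed 0.0 kcal/mol, inside the class's margin of 1.1 kcal/mol; here the class's rule comes nearer.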